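The forecaster's opening look falls on the step as drawn: `c1(OC)cc2CCN([C@@H]([c:9]2[cH:4][c:7]1OC)COc1ncccc1)C(c1cccc(C(F)(F)F)c1)=O.[CH3:1]>>c1ccc(nc1)OC[C@H]1N(CCC2[C:9]1[C@H:4]([C:7](=C(OC)C=2)OC)[CH3:1])C(=O)c1cccc(C(F)(F)F)c1`. In kind, the step is an addition of a small carbon radical to a carbon of a six-membered aromatic ring. C4 carries a hydrogen and sits between C9 and C7, and C7 bears a methoxy group. The one bond drawn as forming is C4-C1.

The forecaster reasoned that the addition would surrender aromatic stabilisation and give a delocalised cyclohexadienyl radical. It reasoned that attack at C4 would meet little hindrance because that carbon carried only hydrogen. The forecaster thought that the methoxy groups would make the ring electron rich but give little polar help because the methyl radical was nearly neutral in polarity. The forecaster expected the alkyl substituent at C9 and the oxygen substituents to stabilise the delocalised radical and the transition state slightly. That effect should lower the electronic barrier marginally relative to plain benzene. The forecaster expected the neighbouring methoxy group and the substituent at the benzylic carbon to cancel part of that gain. It judged the amide and pyridyl ether groups to be electronically remote. The forecaster reasoned that bringing two separate species together would cost much translational and rotational entropy. It reasoned that this cost and a small zero-point increase would come on top of the electronic barrier. For the geometry, the forecaster assumed that methyl additions to unsaturated carbon would have long forming bonds at the saddle point. It reasoned that aromatic rings would give somewhat later transition states than simple alkenes. The forecaster guessed one value for the free-energy barrier and one for the C4-C1 distance at the saddle point.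

Throughout what comes next, the zero is the separate molecules, with gas-phase free energy (298 K, 1 atm, low modes after Grimme). The neural network potential OrbMol v2 gave both energies and geometries. The step as a whole has a reaction energy of -2.6 kcal/mol between the separated, relaxed molecules of the two sides. The addition to C4 carries a barrier of 18.5 kcal/mol. The blind guess of 17.0 kcal/mol for the barrier was 1.5 kcal/mol too low. One starting conformer stands behind the barrier.

Two ring bonds at C4 come into view next. The computation gives C9-C4 at 1.40 Å at the start of the path and C4-C7 measuring 1.38 Å in the path's first minimum. Next stand C9-C4 measuring 1.42 Å at the saddle and C4-C7 measuring 1.41 Å in the transition structure. Then come C9-C4 measuring 1.50 Å in the path's last minimum and C4-C7 measuring 1.50 Å at the path's product end. The bond that forms appears with C4-C1 at 1.55 Å at the path's end and C4-C1 measuring 2.16 Å at the saddle point. The forecast of 2.30 Å for C4-C1 ended up 0.14 Å too long. The potential was trained to match ωB97M-V/def2-TZVPD. To match DFT on similar steps, the energy of the separated reactants was raised by four tenths of a kcal/mol.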